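`C[CH2:2][S:7][S@:5](c1cccc(C(F)(F)F)c1)=[O:1]>>C[CH:2]=[S:7].FC(F)(F)c1cccc([S:5][OH:1])c1`

`C[CH2:2][S:7][S@@:5](c1c(F)c(F)c(F)c(F)c1F)=[O:1]>>C[CH:2]=[S:7].Fc1c(F)c(F)c([S:5][OH:1])c(F)c1F`

The two reactions drawn here belong to one class: read from left to right, each is a syn elimination of a thiosulfinate over five centres, giving a thiocarbonyl compound and a sulfenic acid.

Same in both the 3-(trifluoromethyl)phenyl member and the pentafluorophenyl member: an ethyl group on the sulfur S7, S7 bonded to a second sulfur S5, and S5 carrying the oxygen O1 through a double bond, plus an aryl ring. C2 is the methylene carbon of the ethyl group, joined directly to S7, and H2 is one of its hydrogens. The methyl carbon carries no label. The bond changes are identical in the two reactions. H2-O1 forms, H2-C2 breaks and S7-S5 breaks, so one bond forms and two break. C2-S7 rises to a double bond, and S5-O1 drops to a single bond.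

The one thing changed is the aryl ring on S5. In the 3-(trifluoromethyl)phenyl member it is a phenyl ring with a single trifluoromethyl group, meta to the ring carbon bonded to S5, and hydrogens on the other four positions. In the pentafluorophenyl member, all five ring carbons not bonded to S5 carry fluorine. Either way the group sits directly on a reacting atom: S5 is one end of the breaking S7-S5 bond. No ring atom is itself an end of a bond that forms or breaks.

Products: the thiocarbonyl compound contains C2 and S7 and is one and the same molecule from both members. The sulfenic acid contains S5, O1 and H2, with the aryl ring staying on S5.

Both levels use one set of geometries, optimised at B3LYP-D3(BJ)/def2-SVP; for either member a barrier is the height above the reactant at its lowest located minimum; no lower barrier is named where the two lie within 1.0 kcal/mol; the numbers compared are electronic energies in the gas phase.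

The barriers at B3LYP/def2-SVP are 16.1 kcal/mol for the 3-(trifluoromethyl)phenyl member and 14.5 kcal/mol for the pentafluorophenyl member: the two lie 1.6 kcal/mol apart, and the pentafluorophenyl member has the lower barrier.

At B3LYP-D3(BJ)/def2-SVP, the 3-(trifluoromethyl)phenyl member has a barrier of 16.9 kcal/mol and the pentafluorophenyl member one of 15.5 kcal/mol; the pentafluorophenyl member's is the lower by 1.4 kcal/mol.

From B3LYP/def2-SVP to B3LYP-D3(BJ)/def2-SVP the 3-(trifluoromethyl)phenyl member's barrier moves by +0.8 kcal/mol and the pentafluorophenyl member's by +1.0 kcal/mol: the gap (the pentafluorophenyl member's barrier less the 3-(trifluoromethyl)phenyl member's) goes from -1.6 kcal/mol to -1.4 kcal/mol and so moves by 0.2 kcal/mol.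

For the 87 pairs counted in this class, which 71 reactions make up, the median size of a barrier's move is 0.8 kcal/mol, that of a gap's move 0.4 kcal/mol; 0.8 kcal/mol or less is the move of eight gaps in ten; of the 33 pairs with a called gap at B3LYP/def2-SVP the order is the same at B3LYP-D3(BJ)/def2-SVP for 29, the other way round for none and too close to call for 4; the class's count takes in this pair too.

Where a further pair of the class comes in, the estimate of the gap at B3LYP-D3(BJ)/def2-SVP is the gap at B3LYP/def2-SVP, to within 0.8 kcal/mol in eight cases of ten; a single barrier is another matter: its median move, 0.8 kcal/mol, is at least twice the gap's, 0.4 kcal/mol; what is counted is what the change of level does to a pair's gap, not the error of either level.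

This pair's gap moves by 0.2 kcal/mol, within the allowance of 0.8 kcal/mol; and the order stands: the lower barrier is the pentafluorophenyl member's at B3LYP/def2-SVP and at B3LYP-D3(BJ)/def2-SVP.

How often such an estimate holds was counted on some computed cases of the class; for further cases it may hold less often.

Oxidised sulfur needs a larger basis than def2-SVP. On the same geometries the more reliable ωB97M-V/def2-TZVP gives barriers of 29.5 kcal/mol for the 3-(trifluoromethyl)phenyl member and 26.2 kcal/mol for the pentafluorophenyl member.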